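A forecaster looking at this step saw the structures, the level, the medium and the bonds that change, and saw no number of the calculation. The reaction as drawn is `c1c(cccc1)Cn1c(nc2c[c:7](c(OC)cc12)[Cl:1])SCC(=O)N1C(OCC1)=O.c1c[c:5](ccc1F)[O-:4]>>COc1cc2n(c(nc2c[c:7]1[O:4][c:5]1ccc(F)cc1)SCC(=O)N1C(OCC1)=O)Cc1ccccc1.[Cl-:1]`. O4 of the 4-fluorophenoxide forms a new bond to C7 of the substrate, and C7-Cl1 breaks. In the product O4 bridges C7 and C5 of the fluorinated ring, and the chlorine has left as chloride.

In kind, the step is an attack of an anionic nucleophile at an aromatic carbon that bears a halogen.

The forecaster judged the ring to be poorly activated. It reasoned that no nitro or cyano group stood ortho or para to C7, and that the negative charge would find no very good place to go. The forecaster thought that the methoxy group next to C7 donated electron density, and that the benzyl-substituted ring nitrogen pushed electrons toward the attacked position. It reasoned that the imine-type nitrogen of the fused ring would help only weakly. The phenoxide should bind tightly to the substrate, and the forecaster reasoned that giving up this binding to reach C7 would raise the barrier. The forecaster also judged the 4-fluorophenoxide to be a fairly stabilised and modest nucleophile. The forecaster inferred a late transition state from the electron-rich ring. C7-O4 should be substantially formed there, and it should stay longer than a normal aryl ether bond. C7-Cl1 should be clearly stretched, and chloride should begin to depart.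

A neural network potential named OrbMol v2 produced the energies and coordinates. The zero is the complex of both partners, in gas-phase electronic energy.

For the attack of O4 on C7, the calculation arrives at a 40.9 kcal/mol barrier. The blind forecast of 33.0 kcal/mol for the barrier lies 7.9 kcal/mol under the calculated value. The same step has a -11.5 kcal/mol reaction energy, between the path's two minima, with the products still together as one complex. One conformer and arrangement of the partners was followed, and a lower one may exist.

The geometry comes next. GFN2-xTB provided charges and Wiberg bond orders. The optimised structure of the transition state has C7-O4 with a bond order of 0.74 in the transition state, C7-Cl1 with a bond order of 0.77 and C5-O4 with a bond order of 1.09.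

The bond to chlorine appears in the reactant as C7-Cl1 at 1.74 Å in the path's first minimum. The transition state shows C7-Cl1 measuring 1.90 Å in the transition state. The forecast of 2.15 Å for C7-Cl1 is 0.25 Å longer than the calculated value.

The new bond to oxygen appears in the product as C7-O4 at 1.38 Å at the path's product end. The transition state shows C7-O4 of length 1.57 Å in the transition state. The forecast of 1.77 Å for C7-O4 is 0.20 Å longer than the calculated value. The potential mimics ωB97M-V with def2-TZVPD. To agree with DFT on similar steps, the energy of the saddle point was lowered by three tenths of a kcal/mol.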